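`CCCC[S:2]C.N#C[CH2:3][Br:5]`

Look at what sits on the reacting atoms before anything else. S2 carries a butyl group and a methyl group. C3 carries a cyano group, two hydrogens and Br5. Here is the step as drawn: `CCCC[S:2]C.N#C[CH2:3][Br:5]>>CCCC[S@@+:2](C)[CH2:3]C#N.[Br-:5]`. The step drawn here, read from left to right, is a bimolecular alkylation of a sulfide by an alkyl halide to a sulfonium salt. Which bonds change? S2-C3 forms and C3-Br5 breaks.

Before you see a number, hear what a forecaster made of these structures. The forecaster reasoned that the cyano group on C3 would speed the attack of sulfur. It argued that bromide would be a good leaving group, and it concluded that these features would keep the barrier down. The forecaster thought that C3-Br5 would change before S2-C3, with a good leaving group going and a large, soft sulfur bonding only at close range; that last premise is mistaken, since a large, soft atom begins to bond at longer range than a small, hard one. The forecaster assumed that the ionic products would be strongly stabilised by the medium, and it concluded that the transition state would come early. It expected one concerted stage through a single transition state, with no intermediate on the way.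

Now to the calculation, and first to its terms. The level is B3LYP-D3(BJ)/ma-def2-SVP (with p functions on hydrogen) in a conductor-like polarizable continuum model of acetonitrile and the energies are given in electronic energy, unless something else is named; a barrier is counted from the complex of the two partners; the geometries were optimised in that medium too. By bond order is meant the Wiberg bond order in the IAO basis, by charge the IAO charge.

You walk the path from its reactant end, and the stretch to watch is the one in which S2-C3 and C3-Br5 change. For S2-C3 and C3-Br5, at 2% of the stretch of the path in which the bonds change the electronic energy at B3LYP-D3(BJ)/ma-def2-SVP (with p functions on hydrogen) in a conductor-like polarizable continuum model of acetonitrile is 2.9 kcal/mol above the complex of the two partners, with S2-C3 at 2.93 Å (bond order 0.06), C3-Br5 at 2.05 Å (0.88).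

Where does the transition state lie? The transition state comes at 47% of the stretch of the path in which the bonds change. The blind forecast that the transition state would be early does not hold: judged by how far the bond changes have come at the transition state, 47% on average (under 40% early, over 60% late), the transition state is central; the per cent of the stretch says where it lies on the way, which is another measure.

And how high is it? The calculation gives a 20.7 kcal/mol barrier in electronic energy above the complex of the two partners at ωB97M-V/def2-TZVP//B3LYP-D3(BJ)/ma-def2-SVP (with p functions on hydrogen) in a conductor-like polarizable continuum model of acetonitrile. The path's own barrier is a 12.5 kcal/mol barrier in electronic energy above the complex of the two partners at B3LYP-D3(BJ)/ma-def2-SVP (with p functions on hydrogen) in a conductor-like polarizable continuum model of acetonitrile. The blind forecast of 16.0 kcal/mol for the barrier in electronic energy above the complex of the two partners at B3LYP-D3(BJ)/ma-def2-SVP (with p functions on hydrogen) in a conductor-like polarizable continuum model of acetonitrile came out 3.5 kcal/mol too high.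

Turn next to the sequence of the two bonds. The blind forecast that C3-Br5 would change before S2-C3 along the path stays open: the calculation does not settle it.

What of the shape of the path as a whole? The forecast that the path would run in one stage holds: the path runs in one stage.

Go on along the path and look at S2-C3 and C3-Br5 once more: at 95% of the stretch of the path in which the bonds change the electronic energy at B3LYP-D3(BJ)/ma-def2-SVP (with p functions on hydrogen) in a conductor-like polarizable continuum model of acetonitrile is 1.1 kcal/mol below the complex of the two partners, with S2-C3 at 1.98 Å (bond order 0.85), C3-Br5 at 2.95 Å (0.06). At 95% of that stretch the path is not yet at its end: the energy there lies 8.9 kcal/mol above the minimum at the product end of the path. The step has a reaction energy in electronic energy between the minima at the two ends of the path at B3LYP-D3(BJ)/ma-def2-SVP (with p functions on hydrogen) in a conductor-like polarizable continuum model of acetonitrile that comes to -10.0 kcal/mol.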